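Structures as drawn: `n1(nc(C)nc1N[C@@H:5]1[C@@H](C(C)(C)Oc2[c:8]1cc(cc2)C#N)O)C.c1ccc2C([N:9]([O:4])C(=O)c2c1)=O>>CC1([C@H]([C:5]([c:8]2cc(C#N)ccc2O1)Nc1n(C)nc(C)n1)O)C.[N:9]1([OH:4])C(c2ccccc2C1=O)=O`. On the left stand the substrate and the phthalimide oxyl. In the substrate C5 carries H5, the amino nitrogen that links to the triazole ring, the carbinol carbon and the aromatic carbon C8. The cyano group sits on that same benzene ring. The oxyl has its unpaired electron on O4, and O4 is bonded to N9, the nitrogen between the two carbonyl groups. On the right the former H5 sits on O4 and C5 is a carbon radical. So C5-H5 breaks and H5-O4 forms.

Read left to right, the step is a hydrogen atom transfer to the phthalimide N-oxyl radical.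

The forecaster saw the drawings, the changing bonds, the method and what was asked, and no number. The forecaster reasoned that C5 should be a particularly activated site. It thought the radical at C5 should spread into the ring through C8, and it expected the lone pair of the amino nitrogen to help by three-electron donation. The forecaster judged that C5-H5 should be clearly weaker than an ordinary benzylic bond, while the new H5-O4 bond should be fairly strong. It expected the step to be mildly to moderately exothermic. The forecaster argued that the electrophilic oxygen should gain polar help at the transition state from the electron-rich amino carbon. It expected that help to be reduced by the triazole ring drawing on the nitrogen lone pair and by the cyano group making the arene electron-poor. It also expected some cost from flattening the ring at C5 and from losing part of the binding of the amino and hydroxyl hydrogens to the oxyl or carbonyl oxygens. The forecaster concluded that the barrier should come from the balance of these effects. It pictured a transition state close to symmetric in bond stretching, which should lean slightly early on account of the exothermicity. It expected C5-H5 to be slightly longer than H5-O4 there.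

Now the calculation. Barriers are counted from the complex of both partners, as gas-phase electronic energy. Both geometries and energies come from OrbMol v2 (a neural network potential). The potential stands in for ωB97M-V/def2-TZVPD. A small network taught on similar steps at the potential's target DFT level corrected the electronic energies.

For the height of the step, the computation yields a barrier that comes to 18.7 kcal/mol. The blind guess of 10.0 kcal/mol for the barrier ended up 8.7 kcal/mol too low. Next comes a reaction energy of -3.2 kcal/mol between the two end minima, where the products stay together as one complex. The start is one located arrangement of the partners, in one conformer, which need not be the lowest.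

Geometry next. The bond C5-C8 has a C5-C8 separation of 1.52 Å at the start of the path, C5-C8 measuring 1.50 Å at the saddle and C5-C8 measuring 1.40 Å in the path's last minimum. In the oxyl, the bond N9-O4 has an N9-O4 length of 1.25 Å at the reactant end of the path, N9-O4 measuring 1.32 Å at the saddle point and N9-O4 measuring 1.36 Å at the product end.

For the bond that forms, the optimised structure has H5-O4 at 0.99 Å at the product end and H5-O4 measuring 1.29 Å at the saddle. The forecast of 1.25 Å for H5-O4 turned out 0.04 Å too short. For the bond that breaks, the computation finds C5-H5 measuring 1.09 Å at the start of the path and C5-H5 measuring 1.27 Å at the saddle point. The guess of 1.28 Å for C5-H5 turned out 0.01 Å too long. Zero-point energy is not part of the electronic energies, and a hydrogen moves in this step. A hydrogen bond that is not drawn joins the former H5 to a ring nitrogen (three bonds from C5) at the end. Not drawn is a hydrogen bond at the saddle point and at the end, from a hydroxyl hydrogen that stays on its atom to a carbonyl oxygen (two bonds from N9). The drawing leaves out a hydrogen bond from a hydroxyl hydrogen of the substrate that stays on its atom to O4, present at the start.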